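The forecaster could see the drawn structures of the two reactants and of the product, the list of bonds that change, and the level and medium of the question; of the calculation it could see nothing, neither an energy nor a length nor a bond order. The structures themselves say this much: partner A is `[CH2:7]=[CH:4][C:8](=[CH2:6])Cl`, which bears C4, C6, C7 and C8, and partner B is `N#C/[CH:2]=[CH:5]/Cl`, which bears C2 and C5. Partner A is a chain of four carbon atoms, C7, C4, C8 and C6, with a chlorine on the inner carbon C8. Partner B has a cyano group on C2 and a chlorine on C5. In the product, C7 is joined to C5 and C6 to C2, so a six-membered ring closes. The bonds C7-C5 and C6-C2 are new bonds. C7-C4, C8-C6 and C5-C2 each drop to a single bond, and C4-C8 rises to a double bond.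

The forecaster reasoned that the cyano group pulls electron density toward C2, so that the accepting orbital of partner B would have its largest coefficient on C5. The bond to C5 should therefore be the tighter of the two new bonds at the saddle point, and the bond to C2 should be the longer one. For the barrier, the forecaster thought of a cyano-bearing alkene meeting a diene with a single chlorine. It reasoned that the second chlorine, on C5, would make the addition somewhat harder. It reasoned further that the placement of the cyano group relative to the chlorine on C8 would add to the climb. On the position of the saddle point, the forecaster argued that the new bonds would still be far from their product lengths, and that partner A would be only partly reshaped toward the ring. From this the forecaster concluded that the transition state would lie between the two extremes.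

In the optimised saddle point the reacting atoms form a ring of six atoms, in the endo arrangement, and the path runs in one stage. The geometry comes next, bond by bond. The calculation finds C7-C5 at 2.23 Å at the transition state, against C7-C5 at 1.53 Å at the product end of the path. On this distance, the blind forecast of 2.15 Å for C7-C5 at the transition state was 0.08 Å too short, which counts as a hit. The other new bond appears as C6-C2 at 2.28 Å, and it ends as C6-C2 at 1.54 Å at the product end of the path. The blind forecast of 2.35 Å for C6-C2 at the transition state was 0.07 Å too long, which counts as a hit.

The question of height needs a convention for the energies: what follows is electronic energy with zero-point energy at ωB97M-V/def2-TZVP on geometries from B3LYP-D3(BJ)/def2-SVP in the gas phase wherever nothing else is named, with each barrier counted from the separated molecules. The climb from partner A and partner B to the saddle point comes out as a 23.1 kcal/mol barrier in electronic energy with zero-point energy above the separated molecules at ωB97M-V/def2-TZVP//B3LYP-D3(BJ)/def2-SVP in the gas phase. As for that height, the blind forecast of 23.0 kcal/mol for the barrier in electronic energy with zero-point energy above the separated molecules at ωB97M-V/def2-TZVP//B3LYP-D3(BJ)/def2-SVP in the gas phase was 0.1 kcal/mol too low, which counts as a hit. Beyond the saddle point the ring closure ends with a reaction energy in electronic energy with zero-point energy between the separate, relaxed molecules of the two sides at ωB97M-V/def2-TZVP//B3LYP-D3(BJ)/def2-SVP in the gas phase that comes to -44.3 kcal/mol.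

What remains is how far the bonding has changed at the saddle point. A definition is needed here: by bond order is meant the Wiberg bond order in the IAO basis, by charge the IAO charge, at B3LYP-D3(BJ)/def2-SVP. The new bonds are found as C7-C5 with a bond order of 0.37 at the transition state and C6-C2 with a bond order of 0.33. The two forming bonds have made 35% of their change in bond order on average. Regarding the place of the saddle point on the path, the blind forecast that the transition state would be central does not hold: the saddle point is early.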